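One carbon of the reactant carries a terminal methylene and an ethyl group, and the nitrogen bonded to that carbon carries a methyl group and a nitroso group: `C=[C:6]([N:2](C)[N:9]=O)[CH2:3]C>>C[CH2:3][N:9]=O.C=[C:6]=[N:2]C`. A carbon-nitrogen bond forms, a carbon-carbon bond breaks, a nitrogen-nitrogen bond breaks and a carbon-nitrogen single bond becomes a double bond: this pattern the step shares with the other members of its class, steps that start from one molecule, all from a public data set, all recomputed at one level. The class takes in which changing bonds share an atom and leaves out all else in a structure; in size the members go up to 9 non-hydrogen atoms.

What stands at each reacting atom? The reactant `C=[C:6]([CH2:3]C)[N:2](C)[N:9]=O` is an open chain with two double bonds and no formal charge as drawn. C6 is an alkene carbon, with a double bond to the terminal methylene carbon and single bonds to N2 and C3. N2 has three single bonds: to C6, to N9 and to its methyl carbon. C3 is the inner carbon of the ethyl group, with two hydrogens, a bond to C6 and a bond to the methyl end of that group. N9 is the nitroso nitrogen, with a single bond to N2 and a double bond to its oxygen.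

Which bonds change between these atoms? C3-C6 breaks and N2-N9 breaks. C3-N9 forms, and N2-C6 rises to a double bond. At the saddle point, C3, C6, N2 and N9 form a ring of four atoms.

What is new in the products? One molecule gives two. In `C[CH2:3][N:9]=O`, nitrosoethane, N9 now bears the ethyl group. In `C=[C:6]=[N:2]C`, a ketenimine, C6 now bears two double bonds, and N2 bears C6 and its methyl group.

The two barriers told here count from the minimum at the reactant end of the path; in this class one molecule passes through the saddle point; all at B3LYP-D3(BJ)/def2-SVP, geometries and harmonic frequencies too, as an ideal gas at 298.15 K and 1 atm. From electronic to Gibbs free energy a barrier adds three changes: zero-point energy, thermal enthalpy, and entropy times minus the temperature. For this step the calculation gives 82.8 kcal/mol in electronic energy and 78.1 kcal/mol in free energy: its correction is -4.7 kcal/mol. Taken alone the entropy term amounts to -1.1 kcal/mol; with one molecule, translation is kept and rotation nearly so, and what changes is vibration. Among 55 steps of this class the correction runs from -4.3 kcal/mol to -1.0 kcal/mol in four cases of five, with -2.7 kcal/mol as its median; the step told here lies under that range. A margin of 1.7 kcal/mol around the electronic barrier less 2.7 kcal/mol took in at least four in five of these steps: keep it for a further step. Checked on this step itself: 80.1 kcal/mol from the rule, 78.1 kcal/mol from the calculation, a distance of 2.0 kcal/mol, outside the margin.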